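Student: How does the barrier of this allyl shift depend on the level at which it is evaluated?

Tutor: Let us start from the structures. The reactant `FC(F)(F)O[c:4]1[c:7]([O:11][CH2:1][CH:5]=[CH2:12])[cH:13][cH:6][cH:3][cH:8]1` is a benzene ring with two oxygen substituents on neighbouring ring carbons. C7 carries O11, and O11 is bonded to the allyl chain through the methylene carbon C1; the chain runs on through C5 to the terminal carbon C12. The ring carbon next door, C4, carries the trifluoromethoxy group. In the product `FC(F)(F)O[C@@:4]1([CH2:12][CH:5]=[CH2:1])[C:7](=[O:11])[CH:13]=[CH:6][CH:3]=[CH:8]1` the allyl chain is attached to C4 through C12. C4 keeps its trifluoromethoxy group and now has four single bonds.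

Read bond by bond: C4-C12 forms and O11-C1 breaks. C7-O11 rises to a double bond, giving a ketone. Within the chain, C1-C5 rises to a double bond and C5-C12 drops to a single bond. The six-membered carbon ring of the product is drawn as a cyclohexadienone.

The reacting atoms O11, C1, C5, C12, C4 and C7 make up a ring at the saddle point, and the optimised saddle point has it in the chair shape. That saddle point and the minima on both sides were optimised at B3LYP-D3(BJ)/def2-SVP; every other level is a single point on those geometries.

How does the barrier differ at each of the other levels? And what is the part of the dispersion term? A convention comes before any energy: barriers are counted from the reactant at its lowest located minimum; unless something else is named they are given in electronic energy, in the gas phase, at B3LYP-D3(BJ)/def2-SVP.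

We begin with the dispersion term: at B3LYP-D3(BJ)/def2-SVP, in electronic energy, the D3(BJ) dispersion term lowers the barrier, counted from the reactant at its lowest located minimum, by 4.8 kcal/mol. Next the same method with the other basis set: in electronic energy in the gas phase, the change from B3LYP-D3(BJ)/def2-SVP to B3LYP-D3(BJ)/def2-TZVP//B3LYP-D3(BJ)/def2-SVP lowers the barrier, counted from the reactant at its lowest located minimum, by 1.6 kcal/mol. Then the two remaining levels, one at a time. For one of them, in electronic energy in the gas phase, the change from B3LYP-D3(BJ)/def2-SVP to ωB97X-D/6-311+G(d,p)//B3LYP-D3(BJ)/def2-SVP raises the barrier, counted from the reactant at its lowest located minimum, by 4.5 kcal/mol. For the other, in electronic energy in the gas phase, the change from B3LYP-D3(BJ)/def2-SVP to ωB97X-D/def2-TZVP//B3LYP-D3(BJ)/def2-SVP raises the barrier, counted from the reactant at its lowest located minimum, by 6.6 kcal/mol.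

Now the barriers themselves: with the saddle point and the minima on both sides kept as optimised at B3LYP-D3(BJ)/def2-SVP, the barrier in electronic energy above the reactant at its lowest located minimum in the gas phase comes to 34.7 kcal/mol at B3LYP-D3(BJ)/def2-SVP, 39.5 kcal/mol at B3LYP/def2-SVP, 33.1 kcal/mol at B3LYP-D3(BJ)/def2-TZVP, 39.2 kcal/mol at ωB97X-D/6-311+G(d,p) and 41.3 kcal/mol at ωB97X-D/def2-TZVP.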